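Before any number is quoted, what do the drawn structures say? The reactant is `C/[CH:6]=[CH:1]\[CH2:8][O:9]/[CH:2]=[CH:7]/c1cccnc1`. C6 carries a methyl group and is doubly bonded to C1. C1 is joined to the methylene carbon C8, which hangs on O9. On the other side of O9 stands C2, doubly bonded to C7, and C7 bears the pyridyl ring. The product is `C[C@H:6]([CH:1]=[CH2:8])[C@H:7](c1cccnc1)[CH:2]=[O:9]`.

The bond changes can be read off by comparing the two drawings. C7-C6 forms. O9-C8 breaks. C2-O9 rises to a double bond, which gives the aldehyde group, and C8-C1 rises to a double bond, which gives the vinyl end. C7-C2 drops to a single bond, and C1-C6 drops to a single bond. The six reacting atoms form a ring of six at the transition state, and the optimised saddle point has the boat shape.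

How high is the climb to this saddle point? That question has no meaning until one knows which energy is meant, from where it is counted, and with which method. In what comes next, the level is ωB97M-V/def2-TZVP//B3LYP-D3(BJ)/def2-SVP in the gas phase and the energies are given in electronic energy, unless something else is named; a barrier is counted from the reactant at its lowest located minimum. On these terms the rearrangement has a barrier of 36.3 kcal/mol in electronic energy above the reactant at its lowest located minimum at ωB97M-V/def2-TZVP//B3LYP-D3(BJ)/def2-SVP in the gas phase.

Is that the only number that this saddle point can carry? What do other methods give on the same geometries? Set side by side, the barrier in electronic energy above the reactant at its lowest located minimum in the gas phase, always with the saddle point and the minima on both sides as optimised at B3LYP-D3(BJ)/def2-SVP, comes to 29.7 kcal/mol at B3LYP-D3(BJ)/def2-SVP, 34.6 kcal/mol at ωB97X-D/6-311+G(d,p), 37.6 kcal/mol at ωB97X-D/def2-SVP and 36.3 kcal/mol at ωB97M-V/def2-TZVP.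

How does each step away from the method of the geometry count? For one change, going from B3LYP-D3(BJ)/def2-SVP to ωB97X-D/6-311+G(d,p)//B3LYP-D3(BJ)/def2-SVP, in electronic energy in the gas phase, raises the barrier, counted from the reactant at its lowest located minimum, by 5.0 kcal/mol. For the other, going from B3LYP-D3(BJ)/def2-SVP to ωB97X-D/def2-SVP//B3LYP-D3(BJ)/def2-SVP, in electronic energy in the gas phase, raises the barrier, counted from the reactant at its lowest located minimum, by 7.9 kcal/mol.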